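Two bonds have to be made in `N#Cc1cccc([C:8]#[N+:6][CH2-:4])c1.c1coc([C:1]#[N:3])n1>>N#Cc1cccc([C:8]2=[N:6][CH2:4][N:3]=[C:1]2c2ncco2)c1`: C8-C1 and C4-N3. The step drawn here, read from left to right, is a 1,3-dipolar cycloaddition of a nitrile ylide to a cyano group. Partner A is `[CH2-:4][N+:6]#[C:8]c1cccc(C#N)c1`, which bears C4, N6 and C8, and partner B is `[N:3]#[C:1]c1ncco1`, which bears C1 and N3. No bond has to go completely. C1-N3 is drawn as a triple bond in partner B and as a double bond in the product, and N6-C8 likewise goes from a triple bond in partner A to a double bond. C4-N6 is drawn as a single bond on both sides, with a positive charge on N6 and a negative charge on C4 in partner A. C8 bears a benzene ring with a second cyano group, which the drawing leaves as it is. C1 sits on a ring holding oxygen and nitrogen. The two ends of partner A, C4 and C8, have to reach N3 and C1. The product has a new five-membered ring.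

That leaves a few things to settle. Which partner hands electrons to the other? What does it cost to bend each one into shape? How high is the climb, and where does it end?

Start with the geometry of the transition state. The optimised structure has lengths of 2.24 Å for C8-C1 and 2.39 Å for C4-N3 at the transition state, and it shows a single imaginary frequency of 303i cm-1. The finished ring has C8-C1 measuring 1.51 Å at the product end of the path and C4-N3 measuring 1.44 Å.

For the bonding, charges are IAO charges and bond orders are Wiberg bond orders in the IAO basis, at B3LYP-D3(BJ)/def2-SVP. How much of each new bond is there at the saddle point? The bond order of C8-C1 at the transition state, 0.26, and that of C4-N3, 0.22, are about the same. On average the two forming bonds stand at 24% of their change in bond order at the transition state, and the transition state is early. The path runs in one stage, with a synchronicity of 0.91 at the transition state. On the old bonds the calculation finds a bond order of 2.57 for C1-N3 at the transition state and a bond order of 1.53 for C4-N6.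

Now the electrons: which way do they go? Partner A has given up 0.21 e of charge at the transition state, and partner B has taken up 0.21 e of charge at the transition state. On partner A, the methylene end holds -0.26 e on C4 at the reactant end of the path, and then -0.14 e on C4 at the transition state. On partner B, the reacting nitrogen holds -0.19 e on N3 at the reactant end of the path, and then -0.27 e on N3 at the transition state. The frontier orbitals of the separate molecules come next: the gap from the HOMO of partner A to the LUMO of partner B at B3LYP-D3(BJ)/def2-SVP, 3.9 eV, is smaller than the gap from the HOMO of partner B to the LUMO of partner A at B3LYP-D3(BJ)/def2-SVP, 5.5 eV.

The next question is the price of getting both molecules into this shape, and energies now come in: what follows is electronic energy at ωB97M-V/def2-TZVP on geometries from B3LYP-D3(BJ)/def2-SVP in the gas phase, with each barrier counted from the separated molecules, wherever nothing else is named. The electronic distortion energy of partner A at B3LYP-D3(BJ)/def2-SVP in the gas phase, 12.5 kcal/mol, is larger than that of partner B, 7.6 kcal/mol. Set against that cost stands an electronic interaction energy of -18.9 kcal/mol between the two distorted partners at the transition state at B3LYP-D3(BJ)/def2-SVP in the gas phase.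

So how high is the climb? The calculation gives a barrier of 3.6 kcal/mol in electronic energy above the separated molecules at ωB97M-V/def2-TZVP//B3LYP-D3(BJ)/def2-SVP in the gas phase. With a second functional, the same climb comes out as a barrier of 4.7 kcal/mol in electronic energy above the separated molecules at M06-2X/def2-TZVP//B3LYP-D3(BJ)/def2-SVP in the gas phase. And where does the step end? It closes with a -68.5 kcal/mol reaction energy in electronic energy between the separate, relaxed molecules of the two sides at ωB97M-V/def2-TZVP//B3LYP-D3(BJ)/def2-SVP in the gas phase.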